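`C[B@@H-:9](c1ccccc1F)[N+:8](C)=[CH2:2]`

Consider first the groups on the reacting atoms as drawn. B9 carries a methyl group, an ortho-fluorophenyl ring, the hydrogen H9 and a bond to N8, four bonds in all, and it bears a formal negative charge. N8 carries a methyl group, the bond to B9 and a double bond to C2, and it bears a formal positive charge. C2 is a methylene end with two hydrogens of its own; it stands next to N8 and one atom removed from B9. The ring has its fluorine on the carbon next to the one bonded to B9.

The reaction as drawn is `C[B@@H-:9](c1ccccc1F)[N+:8](C)=[CH2:2]>>C[B:9](c1ccccc1F)[N:8](C)[CH3:2]`. As drawn, from left to right, this step is a hydride shift from boron to carbon in the Lewis adduct of a borane and an imine. The step starts from the Lewis adduct of the borane and the imine, and the B-N bond stays; the saddle point and the path are computed here for that adduct alone, in the gas phase.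

The two sides of the drawing differ in a few places. H9-C2 forms and B9-H9 breaks; these are the two bonds that the arrow asks for. C2-N8 drops to a single bond. On the right-hand side C2 has become a methyl group, N8 carries two methyl groups and B9, and B9 has three bonds, to its methyl group, the ring and N8. The formal charges on B9 and N8 are gone there. The ring and the methyl groups of the left-hand side stand on both sides of the arrow unchanged.

The energies and the course of the path are matters for the calculation, and its terms need stating. Here the level is B3LYP-D3(BJ)/def2-SVP in the gas phase, energies are told in electronic energy and a barrier is measured from the minimum at the reactant end of the path, save where something else is named. Charges are IAO charges and bond orders are Wiberg bond orders in the IAO basis.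

Where, along the way from one side of the drawing to the other, does the transition state lie? The transition state is reached at 22% of the stretch of the path in which the bonds change. How far have H9-C2 and B9-H9 come in bond order at that saddle point? The two forming and breaking bonds have made 15% of their change in bond order at the transition state, on average: by that measure (under 40% early, over 60% late) it is early; where it lies on the way, in per cent of the stretch, is another measure. How high does the path climb from the adduct to the saddle point? The climb comes out as a 29.9 kcal/mol barrier at B3LYP-D3(BJ)/def2-SVP in the gas phase, in electronic energy, above the minimum at the reactant end of the path. Beside it stands a 29.4 kcal/mol barrier at ωB97M-V/def2-TZVP//B3LYP-D3(BJ)/def2-SVP in the gas phase, in electronic energy, above the minimum at the reactant end of the path. The path runs in one stage.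

What do H9-C2 and B9-H9 measure along the path? Once 24% of the stretch of the path in which the bonds change lies behind, the electronic energy at B3LYP-D3(BJ)/def2-SVP in the gas phase has come to 29.9 kcal/mol above the minimum at the reactant end of the path; H9-C2 measures 1.88 Å (bond order 0.12), B9-H9 measures 1.26 Å (0.75). And what do H9-C2 and B9-H9 measure toward the close of the stretch? Once 95% of that stretch lies behind, the energy has come to 1.2 kcal/mol; H9-C2 measures 1.12 Å (bond order 0.88), B9-H9 measures 1.99 Å (0.04). From the point at 95% of that stretch the energy has 33.2 kcal/mol yet to fall to the minimum at the product end of the path. For the step as a whole, the calculation gives a -32.0 kcal/mol reaction energy at B3LYP-D3(BJ)/def2-SVP in the gas phase, in electronic energy, between the minima at the two ends of the path.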